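What happens in this ring step, and what do I allow for on the barrier of the next step like it?

Let us begin with the drawing, `CC1(C)[N:9]=[CH:5][O:3][CH2:6]1>>CC1(C)[N:9]([CH:5]=[O:3])[CH2:6]1`, and with what sits on or next to the reacting atoms: C6 is a methylene carbon, C5 bears one hydrogen, and the ring carbon joined to both N9 and C6 carries two methyl groups. What changes in this step is this: a carbon-nitrogen bond forms, a carbon-oxygen bond breaks, a carbon-oxygen single bond becomes a double bond and a carbon-nitrogen double bond becomes a single bond; the class of this step holds steps that start from one molecule, taken from two public data sets and computed anew, that share one pattern of such changes with it. Membership goes by the changing bonds and by which of them share an atom, not by what else the molecule bears; the largest member has 9 non-hydrogen atoms.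

Now take the reactant atom by atom. It is a five-membered ring of O3, C5, N9, the dimethyl carbon and C6. C5 stands between the two heteroatoms, with a double bond to N9 and a single bond to O3, and O3 links C5 to C6. In the step, C6-O3 breaks and C6-N9 forms, while O3-C5 rises to a double bond and C5-N9 drops to a single bond. N9 and C6 are both neighbours of the dimethyl carbon, so the new bond closes a three-membered ring of N9, C6 and that carbon. In the product, N9 is a ring nitrogen bearing a formyl group, made of C5 with its hydrogen and O3.

On geometries from B3LYP-D3(BJ)/def2-SVP throughout: electronic energies in the gas phase, with barriers from the minimum at the reactant end of the path. The barrier of this step: 56.1 kcal/mol at B3LYP/def2-SVP; 55.7 kcal/mol at B3LYP-D3(BJ)/def2-SVP; the move, -0.4 kcal/mol. For that change the class's median is -0.5 kcal/mol over 50 steps computed alike; eight of ten lie between -1.0 kcal/mol and -0.1 kcal/mol; this step lies inside that span. In the median the class hardly moves, by -0.5 kcal/mol: what matters is the allowance; for a next step of this class computed alike, add the class's median to its barrier at B3LYP/def2-SVP and allow 0.5 kcal/mol either way for the barrier at B3LYP-D3(BJ)/def2-SVP: of the steps counted, eight of ten or more bear that out. With nothing added this step's barriers at B3LYP/def2-SVP and at B3LYP-D3(BJ)/def2-SVP lie 0.4 kcal/mol apart; the class's median added gives a sum of 55.6 kcal/mol, 0.1 kcal/mol away: within the allowance. This step is one of the 50 steps counted.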